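What is the barrier of the step `C=C[CH:1]=C.C[NH:8][CH:4]=O>>C=C[C:1](=C)[NH:8]C.O=[CH2:4]` in two kinds of calculation, and where does it stand among steps with its pattern of bonds? The steps classed with this one are steps that start from two molecules, taken from a public data set and computed anew; they share one pattern of bonds with it: a carbon-hydrogen bond forms, a carbon-nitrogen bond forms, a carbon-hydrogen bond breaks and a carbon-nitrogen bond breaks. The sorting looks at the changing bonds and at which of them share an atom, at nothing beyond in the molecules; the members hold up to 9 non-hydrogen atoms.

A vinyl group and a doubly bonded methylene end sit on C1, next to H1, in butadiene, `C=C[CH:1]=C`; C1 is an inner carbon of the diene. A methyl group and a hydrogen sit on N8 in `C[NH:8][CH:4]=O`, a formamide with one methyl group on nitrogen, and N8 is joined to the formyl carbon C4, which bears a hydrogen and a doubly bonded oxygen. Two bonds break: C1-H1, from the inner diene carbon to its hydrogen, and N8-C4, the amide bond between nitrogen and the formyl carbon. Two bonds form: C4-H1, from the formyl carbon to the hydrogen of the diene, and N8-C1, from nitrogen to the inner diene carbon. At the saddle point the reacting atoms C1, H1, C4 and N8 form a ring of four atoms. The product `C=C[C:1](=C)[NH:8]C` has a methylamino group on C1, where H1 stood. The other product, formaldehyde, `[CH2:4]=O`, has C4 bearing the former H1 beside its own hydrogen and the oxygen.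

On geometries from B3LYP-D3(BJ)/def2-SVP throughout: electronic energies in the gas phase, with barriers from the separated molecules. This step's barrier reads 88.2 kcal/mol at M06-2X/def2-TZVP and 89.3 kcal/mol at ωB97M-V/def2-TZVP, a move by +1.1 kcal/mol. Eight of ten of the 60 steps of its class computed alike show a move between -0.5 kcal/mol and +1.5 kcal/mol, with a median of +1.0 kcal/mol: this step lies inside that span. A median move of +1.0 kcal/mol is less than the scatter around it: the allowance counts for more than the median; for a next step computed alike expect the barrier at ωB97M-V/def2-TZVP within 1.5 kcal/mol of its barrier at M06-2X/def2-TZVP plus the class's median: in the class itself that held for eight of ten or more of the steps. If nothing is added, this step's barrier at M06-2X/def2-TZVP is 1.1 kcal/mol off the one at ωB97M-V/def2-TZVP; the sum with the median, 89.2 kcal/mol, is 0.1 kcal/mol off, within the allowance. This step is itself among the 60 steps counted.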